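`[CH2:2]=[CH2:1].CC(C)(N)[NH:5][CH3:6]`

C2-H6 and C1-H5 have to be made, and C6-H6 and N5-H5 have to be broken, in this reaction: `[CH2:2]=[CH2:1].CC(C)(N)[NH:5][CH3:6]>>[CH3:1][CH3:2].CC(C)(N)[N:5]=[CH2:6]`. The bonds that change in this step: two carbon-hydrogen bonds form, a carbon-hydrogen bond breaks, a hydrogen-nitrogen bond breaks, a carbon-nitrogen single bond becomes a double bond and a carbon-carbon double bond becomes a single bond; the members of its class, steps that start from two molecules, drawn from a public data set and recomputed here, share this pattern. Of a structure only the changing bonds, and which of them have an atom in common, decide on membership; 10 non-hydrogen atoms is the largest member's size.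

What are the two molecules? One is ethene, `[CH2:2]=[CH2:1]`: C1 and C2 are its two methylene ends, joined by a double bond, and each bears two hydrogens. The other, `[CH3:6][NH:5]C(C)(C)N`, is an amine with two nitrogens on one central carbon, which also bears two methyl groups. One of these nitrogens belongs to a primary amino group; the other is N5.

What sits at the reacting atoms of the amine? N5 bears H5, the central carbon and C6. C6 is a methyl carbon: it bears H6, two further hydrogens and N5.

Where do the two hydrogens go? H6 passes from C6 to C2, and H5 passes from N5 to C1, in the same step. At the saddle point the reacting atoms form a ring of six atoms: C1, C2, H6, C6, N5 and H5.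

What is new in the products? C1-C2 drops to a single bond, giving ethane, `[CH3:1][CH3:2]`, in which C1 and C2 each bear three hydrogens. C6-N5 rises to a double bond, giving the imine `[CH2:6]=[N:5]C(C)(C)N`, in which C6 is a methylene end and N5 bears C6 and the central carbon.

Gas phase, electronic energies, barriers from the separated molecules; the geometries come from B3LYP-D3(BJ)/def2-SVP. At B3LYP-D3(BJ)/def2-SVP this step's barrier is 33.7 kcal/mol, at ωB97M-V/def2-TZVP 43.3 kcal/mol: a move by +9.6 kcal/mol. Of its class 62 steps are computed alike: for them that move has a median of +10.6 kcal/mol, and eight of ten lie between +9.3 kcal/mol and +12.2 kcal/mol: this step lies inside that span. For a next step of this class computed alike, add the class's median to its barrier at B3LYP-D3(BJ)/def2-SVP and allow 1.6 kcal/mol either way for the barrier at ωB97M-V/def2-TZVP: of the steps counted, eight of ten or more bear that out. With nothing added this step's barriers at B3LYP-D3(BJ)/def2-SVP and at ωB97M-V/def2-TZVP lie 9.6 kcal/mol apart; the class's median added gives a sum of 44.3 kcal/mol, 1.0 kcal/mol away: within the allowance. The 62 steps counted include this step.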